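`C[C:1](=[S:2])[O:8][c:9]1cccc(C=O)c1`

I start with what is drawn. C1 carries a methyl group, a double bond to S2 and a single bond to O8. O8 links C1 to C9, a carbon of a benzene ring. The ring also bears an aldehyde group, meta to C9. S2 has C1 as its only neighbour. So S2 and O8 both sit on C1, and C9 is the carbon that has to change partners.

Here is the step: `C[C:1](=[S:2])[O:8][c:9]1cccc(C=O)c1>>C[C:1]([S:2][c:9]1cccc(C=O)c1)=[O:8]`. C9-S2 forms. C9-O8 breaks. O8-C1 rises to a double bond, and C1-S2 drops to a single bond. The aldehyde group stands the same on both sides. As drawn, from left to right, this step is a 1,3 shift of an aryl group from oxygen to sulfur in O-aryl thiono compounds.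

The saddle point and the minima on both sides were optimised at B3LYP-D3(BJ)/def2-SVP. Every other level is a single point on those structures. How high is the barrier at each level? How far does each number lie from the one at the geometry's own level? And how much energy separates reactant and product?

One convention comes first: energies are given in electronic energy at B3LYP-D3(BJ)/def2-SVP in the gas phase and a barrier is counted from the reactant at its lowest located minimum, unless something else is named. I take the geometry's own level as my reference. It comes to a 40.9 kcal/mol barrier at B3LYP-D3(BJ)/def2-SVP in the gas phase, in electronic energy, above the reactant at its lowest located minimum. I go through the single points by name: one functional, then the other with one basis set and then with the next. The first single point carries a 46.9 kcal/mol barrier at M06-2X/6-31G(d)//B3LYP-D3(BJ)/def2-SVP in the gas phase, in electronic energy, above the reactant at its lowest located minimum. The second one brings a 45.3 kcal/mol barrier at ωB97X-D/def2-SVP//B3LYP-D3(BJ)/def2-SVP in the gas phase, in electronic energy, above the reactant at its lowest located minimum. The third one stands at a 42.9 kcal/mol barrier at ωB97X-D/6-311+G(d,p)//B3LYP-D3(BJ)/def2-SVP in the gas phase, in electronic energy, above the reactant at its lowest located minimum.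

Now I turn to the far end of the path, the product against the reactant. The reference level has a reaction energy of -11.1 kcal/mol at B3LYP-D3(BJ)/def2-SVP in the gas phase, in electronic energy, between the reactant and the product, each at its lowest located minimum. The first single point brings a reaction energy of -8.8 kcal/mol at M06-2X/6-31G(d)//B3LYP-D3(BJ)/def2-SVP in the gas phase, in electronic energy, between the reactant and the product, each at its lowest located minimum. The second one carries a reaction energy of -10.5 kcal/mol at ωB97X-D/def2-SVP//B3LYP-D3(BJ)/def2-SVP in the gas phase, in electronic energy, between the reactant and the product, each at its lowest located minimum. The third one comes to a reaction energy of -12.4 kcal/mol at ωB97X-D/6-311+G(d,p)//B3LYP-D3(BJ)/def2-SVP in the gas phase, in electronic energy, between the reactant and the product, each at its lowest located minimum.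

That leaves the distance of each single-point barrier from my reference, in the same order. For the first single point, with B3LYP-D3(BJ)/def2-SVP as the reference, M06-2X/6-31G(d)//B3LYP-D3(BJ)/def2-SVP gives a barrier, counted from the reactant at its lowest located minimum, that is 6.0 kcal/mol higher, in electronic energy in the gas phase. Next in line, with B3LYP-D3(BJ)/def2-SVP as the reference, ωB97X-D/def2-SVP//B3LYP-D3(BJ)/def2-SVP gives a barrier, counted from the reactant at its lowest located minimum, that is 4.4 kcal/mol higher, in electronic energy in the gas phase. And for the third, with B3LYP-D3(BJ)/def2-SVP as the reference, ωB97X-D/6-311+G(d,p)//B3LYP-D3(BJ)/def2-SVP gives a barrier, counted from the reactant at its lowest located minimum, that is 2.0 kcal/mol higher, in electronic energy in the gas phase.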